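`C[C@@H:7]1[CH:2]=[C:6](OC(F)(F)F)[O:5]1`

Start with the bonds that have to be made and broken, O5-C7, O5-C6, C2-C7 and C6-C2, and find them in the step as drawn: `C[C@@H:7]1[CH:2]=[C:6](OC(F)(F)F)[O:5]1>>C/[CH:7]=[CH:2]/[C:6](OC(F)(F)F)=[O:5]`.

The step drawn here, read from left to right, is a four-electron ring opening of a 2H-oxete.

What stands on the left? A four-membered ring of three carbons and one oxygen, with one double bond in it. Its atoms run O5, C6, C2, C7 and back to O5, and the double bond lies between C6 and C2. And on the right? An open chain, the trifluoromethyl ester of a butenoic acid, with a carbonyl group at one end and a methyl group at the other.

Which bond goes? O5-C7 breaks, and no pair of atoms that stands apart on the left is joined on the right. Drawn bond orders change as well: O5-C6 rises to a double bond, the carbonyl of the ester; C2-C7 rises to a double bond, drawn trans; C6-C2 drops to a single bond.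

What sits at the reacting atoms? C7 carries a methyl group and a hydrogen, and it is a stereocentre on the left, gone on the right. C2 carries a hydrogen. C6 carries the trifluoromethoxy group.

The class is one in which one molecule becomes another; the two reaction energies told here are taken between the reactant and the product, each at its lowest located minimum, as the product side's energy less the reactant side's; everything here is at B3LYP-D3(BJ)/def2-SVP in the gas phase, the geometries and harmonic frequencies too; free energies are for ideal gases at 298.15 K, each species at 1 atm. In electronic energy the reaction energy is -41.3 kcal/mol, in free energy -42.1 kcal/mol: this step's correction comes to -0.8 kcal/mol. The entropy term alone comes to -0.7 kcal/mol: as many molecules leave as entered, and what changes is mostly vibration; the remaining -0.1 kcal/mol of the correction comes from zero-point energy and thermal enthalpy. Class aside, over 14,077 computed steps in which one molecule becomes another, none larger than 26 non-hydrogen atoms, the corrections centre on a median of 0.0 kcal/mol, with four in five between -1.7 kcal/mol and +2.8 kcal/mol; for a step whose class is not counted, that gives: the electronic reaction energy as it stands, margin 2.8 kcal/mol. In this one class 319 steps are counted: median correction -1.3 kcal/mol, four fifths of them between -2.0 kcal/mol and -0.7 kcal/mol; the step told here stands inside that range. With the class known, take 1.3 kcal/mol off a further step's electronic reaction energy to get the one in free energy, with a margin of 0.7 kcal/mol (how far that range reaches from its median); what the margin covers is the correction's spread, not the error of a reaction energy. This step by the coarser rule: -41.3 kcal/mol unchanged, against -42.1 kcal/mol from the calculation, a gap of 0.8 kcal/mol, inside that rule's margin of 2.8 kcal/mol. With the class's median instead, -41.3 kcal/mol less 1.3 kcal/mol makes -42.6 kcal/mol, 0.5 kcal/mol away from the computed -42.1 kcal/mol, inside the class's margin of 0.7 kcal/mol; the nearer estimate is the class's.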